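Look at the bonds that have to be made and broken, and keep the drawing in front of you: `FC(F)(F)c1cccc(-[c:3]2[n:10][n:6][cH:4][n:8][n:11]2)c1.CO[C:2]#[CH:1]>>CO[C:2]1=[CH:1][C@H:4]2[N:6]=[N:10][C@:3]1(c1cccc(C(F)(F)F)c1)[N:11]=[N:8]2`. As drawn, from left to right, this step is a Diels-Alder reaction of an azine with an alkyne. Which bonds do you have to make? Two bonds form and no bond breaks outright: C3-C2 joins the ring carbon that carries the aryl group to the alkyne carbon that carries the methoxy group, and C4-C1 joins the ring carbon that carries a hydrogen to the terminal alkyne carbon. What are the two molecules? The azine is a six-membered ring running C3, N10, N6, C4, N8, N11, with four nitrogens and two carbons. On C3 it carries a phenyl ring with a trifluoromethyl group in the meta position, and on C4 a hydrogen. The alkyne is methoxyacetylene, with the methoxy group on C2 and a hydrogen on C1. What happens to the bonds you have not yet named? The C2-C1 triple bond becomes a double bond. In the ring, C3-N10, C3-N11, N6-C4 and N8-C4 each drop to a single bond, while N10-N6 and N11-N8 each rise to a double bond. What is new in the product? It is a bicycle: C3 and C4 are now bridgeheads, linked by three two-atom bridges, C2-C1, N10-N6 and N11-N8, and each bridgehead carbon bears four single bonds. Gas phase, electronic energies, barriers from the separated molecules; the geometries come from B3LYP-D3(BJ)/def2-SVP. At M06-2X/def2-TZVP this step's barrier is 16.6 kcal/mol, at ωB97M-V/def2-TZVP 16.0 kcal/mol: a move by -0.6 kcal/mol. The moves of 182 steps computed alike in its class have the median -0.2 kcal/mol; between -0.7 kcal/mol and +0.2 kcal/mol fall eight of ten moves: this step lies inside that span. Little comes from the class's median move, -0.2 kcal/mol, so look to the allowance; the barrier at ωB97M-V/def2-TZVP of a next step computed alike is estimated by its barrier at M06-2X/def2-TZVP with the class's median added, give or take 0.5 kcal/mol: it held in eight of ten or more of these steps. If nothing is added, this step's barrier at M06-2X/def2-TZVP is 0.6 kcal/mol off the one at ωB97M-V/def2-TZVP; the sum with the median is 16.4 kcal/mol, 0.4 kcal/mol the distance left: within the allowance. The 182 steps counted do not include this step.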